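`COC(=O)C[n:3]1[n:7][c:5](C)[o:9][c:6]1=O`

A methyl group sits on C5 and a methylene carrying a methyl ester sits on N3 of the reactant `COC(=O)C[n:3]1[n:7][c:5](C)[o:9][c:6]1=O`, and C6 bears an exocyclic carbonyl oxygen. With its reacting atoms labelled, the reactant is `COC(=O)C[n:3]1[n:7][c:5](C)[o:9][c:6]1=O`. Its ring has five atoms, which run N3, N7, C5, O9, C6 and close through a bond from C6 back to N3. The two nitrogen atoms are neighbours in the ring, C5 stands between N7 and O9, and C6 stands between O9 and N3. The methylene carbon separates the ester group from the ring, and none of the bonds of the ester group changes in this reaction. The bond from C5 to its methyl group also stays as it is.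

The ring opens at two places: C5-O9 breaks and N3-C6 breaks. These two cuts divide the ring into two fragments. One fragment holds C6, O9 and the exocyclic oxygen and leaves as carbon dioxide, `O=[C:6]=[O:9]`, in which C6-O9 rises to a double bond. C6 thus ends up between two oxygen atoms, each doubly bonded to it. The other fragment holds C5, N7 and N3 and is the open-chain product `C[C:5]#[N+:7][N-:3]CC(=O)OC`, in which C5-N7 is drawn as a triple bond. N7 carries a positive formal charge and N3 a negative one, and the two charges cancel, so the product is neutral overall. The methyl group remains on C5, at the carbon end of the triple bond. The methylene with its methyl ester remains on N3, the negatively charged terminal nitrogen of the chain.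

As drawn, this reaction is a loss of carbon dioxide from a 1,3,4-oxadiazol-2(3H)-one to a nitrile imine; a card of that class is counted over 33 such reactions that we have computed ourselves, each with a path that joins its two ends; all of them start from a 1,3,4-oxadiazol-2(3H)-one with a methyl, phenyl or pentafluorophenyl group at position 5 and a carbon-bound group on the nitrogen at position 3; this reaction, of which the same holds, is not among them. A barrier counts from the minimum at the reactant end of the path; all energies are electronic, at ωB97M-V/def2-TZVP//B3LYP-D3(BJ)/def2-SVP in the gas phase. The card's barriers have a median of 59.2 kcal/mol, which is the card's estimate for this reaction; eight of ten lie between 57.3 kcal/mol and 60.1 kcal/mol. With each member left out in turn, the median of the others misses its barrier by 0.9 kcal/mol on the mean and comes within two kcal/mol for 88% of them. This reaction's barrier from the calculation itself is 57.8 kcal/mol. Against the card's middle eight tenths this barrier lies inside the span. The estimate came out 1.4 kcal/mol too high, a miss about as large as the card's mean error of 0.9 kcal/mol. At the saddle point, for C5-O9 eight of ten of the card's reactions have 2.27 Å to 2.46 Å; their median, the estimate, is 2.30 Å, and the calculation gives 2.45 Å, 0.15 Å from it; for N3-C6 eight of ten of the card's reactions have 1.66 Å to 1.78 Å; their median, the estimate, is 1.76 Å, and the calculation gives 1.67 Å, 0.09 Å from it. Judged by how far the bond changes have come, the transition state is late.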